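`Fc1ccccc1/[CH:3]=[CH:1]/[CH2:2][SiH3:7]`

Si7-C3 has to form and Si7-C2 has to break: these are the two bonds that the drawn step puts in play, and silicon is the atom they share. The step as drawn is `Fc1ccccc1/[CH:3]=[CH:1]/[CH2:2][SiH3:7]>>Fc1ccccc1[C@@H:3]([CH:1]=[CH2:2])[SiH3:7]`. As drawn, from left to right, this step is a 1,3-silyl shift of an allylsilane.

In the reactant, the silyl group with Si7 at its centre stands on the methylene carbon C2. C2 is joined to C1, and C1 carries a double bond to C3. C3 bears a hydrogen and the benzene ring, whose fluorine stands on the ring carbon next to the point of attachment. In the product, Si7 stands on C3, and C3 now holds four different groups: the hydrogen, the fluorophenyl ring, the silyl group and the vinyl group. That vinyl group is made of C1 and C2, with C2 as its terminal methylene. The chain of three carbons keeps its atoms in the same sequence, C2, C1, C3, so the silyl group has moved from one end of the chain to the other. Alongside the two drawn changes at silicon, C1-C3 drops to a single bond and C2-C1 rises to a double bond. The fluorophenyl ring and the three hydrogens on silicon are the same on both sides of the drawing.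

The drawing stops there, and the path between the two structures is the matter for the calculation. For that path, the level is B3LYP-D3(BJ)/def2-SVP in the gas phase and the energies are given in electronic energy, unless something else is named; a barrier is counted from the minimum at the reactant end of the path. The bond orders are of Wiberg's kind, in the IAO basis.

Si7, C2 and C3 are the atoms to look at. At 1% of the stretch of the path in which the bonds change the electronic energy at B3LYP-D3(BJ)/def2-SVP in the gas phase is 19.6 kcal/mol above the minimum at the reactant end of the path, with Si7-C3 at 2.80 Å (bond order 0.04), Si7-C2 at 1.94 Å (0.82).

Where does the transition state lie? The transition state comes at 52% of the stretch of the path in which the bonds change. How high does that saddle point stand? The calculation gives a 46.9 kcal/mol barrier in electronic energy above the minimum at the reactant end of the path at B3LYP-D3(BJ)/def2-SVP in the gas phase. Beside it stands a 46.4 kcal/mol barrier in electronic energy above the minimum at the reactant end of the path at ωB97M-V/def2-TZVP//B3LYP-D3(BJ)/def2-SVP in the gas phase. How far have the bond changes come at that point? Judged by how far the bond changes have come at the transition state, 51% on average (under 40% early, over 60% late), the transition state is central; the per cent of the stretch says where it lies on the way, which is another measure. The path has a single stage.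

The bonds to look at now are Si7-C3 and Si7-C2. At 99% of the stretch of the path in which the bonds change the electronic energy at B3LYP-D3(BJ)/def2-SVP in the gas phase is 20.1 kcal/mol above the minimum at the reactant end of the path, with Si7-C3 at 1.96 Å (bond order 0.79), Si7-C2 at 2.84 Å (0.04). At 99% of that stretch the path is not yet at its end: the energy there lies 14.0 kcal/mol above the minimum at the product end of the path. The step comes out with a 6.1 kcal/mol reaction energy in electronic energy between the minima at the two ends of the path at B3LYP-D3(BJ)/def2-SVP in the gas phase.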